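I start with the drawing: `O1[C@@H:4]([CH3:5])[C@H:2]1[CH3:1]`. It is a three-membered ring of the oxygen, C4 and C2. A methyl group sits on each ring carbon, C5 on C4 and C1 on C2. Each ring carbon also carries one hydrogen. Both paths break C4-C2. What the hydrogens do is the fork.

I read path 2 now: `O1[C@@H:4]([CH3:5])[C@H:2]1[CH3:1]>>O([CH:4]=[CH2:5])[CH:2]=[CH2:1].[H][H]`. H5 sits on the methyl carbon C5, and H1 sits on the methyl carbon C1. C5-H5 breaks. C1-H1 breaks. H5-H1 forms. C5-C4 rises to a double bond, and C2-C1 rises to a double bond. The products are `C=COC=C` and `[H][H]`.

Path 1 goes another way: `C[C@@H:4]1[O:8][C@@H:2]1C>>C[C-:4]=[O+:8][CH2:2]C`. Here the oxygen is O8, and H4 is the ring hydrogen on C4. C4-H4 breaks. C2-H4 forms. C4-O8 gains double-bond character. The product, `C[C-:4]=[O+:8][CH2:2]C`, carries a formal minus on C4 and a formal plus on O8.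

The forecaster reasoned that a hydrogen shift between neighbouring atoms would be geometrically easy. For path 2 the forecaster pictured a large multi-centre transition state with two carbon-hydrogen bonds stretching across a wide gap. The forecaster argued that the driving force of forming the product would leave poor orbital alignment unpaid. The forecaster expected that path 1 would have the lower barrier, and it guessed how wide the gap between the two barriers would be.

Barriers are counted from the minimum at the reactant end of the path; unless something else is named they are given in electronic energy, in the gas phase, at ωB97M-V/def2-TZVP//B3LYP-D3(BJ)/def2-SVP. On the order of the two barriers, the blind forecast that path 1 would have the lower barrier holds: the barrier in electronic energy above the minimum at the reactant end of the path at ωB97M-V/def2-TZVP//B3LYP-D3(BJ)/def2-SVP in the gas phase on path 2, 82.6 kcal/mol, is higher than that on path 1, 78.0 kcal/mol. The blind forecast of 25.0 kcal/mol for the gap by which path 1 would lie below the other, both barriers taken in electronic energy above the minimum at the reactant end of the path at ωB97M-V/def2-TZVP//B3LYP-D3(BJ)/def2-SVP in the gas phase, came out 20.4 kcal/mol too large.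

Now I go to the saddle point of path 2. At that saddle point the reacting atoms form a ring of six atoms. I want to know how far each bond has come. The bond orders are of Wiberg's kind, in the IAO basis, at B3LYP-D3(BJ)/def2-SVP. The optimised structure has 0.91 Å for H5-H1 and 1.60 Å for C5-H5 and 1.90 Å for C4-C2 and 1.60 Å for C1-H1 at the transition state of path 2. H5-H1 has made 59% of its change in bond order, and C4-C2 has made 61% of its change in bond order. C5-H5 has made 67% of its change in bond order, and C1-H1 has made 67% of its change in bond order.

Path 1 next. Three of its four named atoms form a ring at the saddle point, and a bond that changes lies outside that ring. Its saddle point shows 1.24 Å for C2-H4 and 1.42 Å for C4-H4 and 1.87 Å for C4-C2 at the transition state of path 1. C2-H4 has made 58% of its change in bond order, and C4-H4 has made 63% of its change in bond order. C4-C2 has made 56% of its change in bond order.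

Time to commit. The two levels tried name different paths. I name the level with the verdict. At ωB97M-V/def2-TZVP, path 1 is favoured over path 2, of the paths computed. The barrier in electronic energy above the minimum at the reactant end of the path at ωB97M-V/def2-TZVP//B3LYP-D3(BJ)/def2-SVP in the gas phase of path 2 lies 4.6 kcal/mol above that of path 1.

What sets the two saddle points apart? I take the moving hydrogens of each path. C5-H5 and C1-H1 are about equally far along at the transition state of path 2, and C4-C2 and H5-H1 are about equally far along at the transition state of path 2. C4-H4 and C2-H4 are about equally far along at the transition state of path 1, while C2-H4 at the transition state of path 1, 1.24 Å, is shorter than C4-H4, 1.42 Å.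

Where does each saddle point sit on its path? The transition state of path 2 is late, and the transition state of path 1 is central.

What of the products? The reaction energy in electronic energy between the minima at the two ends of the path at ωB97M-V/def2-TZVP//B3LYP-D3(BJ)/def2-SVP in the gas phase on path 1, 36.4 kcal/mol, and that on path 2, 36.3 kcal/mol, are about the same.

Last, the geometry's own level. Path 2 has a 75.8 kcal/mol barrier in electronic energy above the minimum at the reactant end of the path at B3LYP-D3(BJ)/def2-SVP in the gas phase on path 2. Path 1 has a 79.4 kcal/mol barrier in electronic energy above the minimum at the reactant end of the path at B3LYP-D3(BJ)/def2-SVP in the gas phase on path 1.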